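The two phenyl groups, the aromatic ring with its sulfur and the hydroxyl group on that ring stay the same on both sides of this step. I set them aside for now. I draw the whole molecule: `c1c(cccc1)C(c1ccccc1)Cc1c(ns[c:4]1[CH:1]1[CH2:7][CH2:3][NH:2][CH2:6][CH2:5]1)O`. No bond forms or breaks: this is a piperidine ring passing out of its chair. The moving atoms run C5-C6-N2-C3-C7-C1, and that chain is the ring itself. The energies and coordinates rest on the neural network potential OrbMol v2. I find C4 in the aromatic ring, bonded to C1, across the ring from N2. The chair is the one in which H2 on N2 is axial and C4 on C1 is equatorial. The ring starts as a chair and finishes as a twist-boat. That one move is my whole job. The step stops short of the inverted chair, which was left out.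

The forecaster began from the parent carbocycle, whose chair-to-twist-boat change was taken to be set by a stage where several ring torsions pass near eclipsing. Nitrogen was judged to alter this only slightly: the shorter carbon-nitrogen bonds pucker the ring a little more, while N2 carries a single hydrogen, which leaves fewer eclipsing pairs around it. H2 in the axial position was thought to put the start in the slightly less favoured nitrogen orientation, trimming both the barrier and the endpoint a little. With C4 equatorial, the aromatic ring could stay pseudo-equatorial in the twist-boat, and the forecaster saw no relief of strain there. That ring, flanked by sulfur and the diphenylethyl arm, was expected to pay a small penalty as its contacts with C5 and C7 shifted, and some dispersion contact between the phenyl groups and the ring was expected to be lost on distortion. These effects were judged to nearly cancel, and the forecaster committed to a barrier and an endpoint near the parent values.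

Now I turn to what the calculation found. The potential mimics ωB97M-V/def2-TZVPD. I follow the energy along the path. The scale is gas-phase electronic energy, from the first minimum. The path climbs to a saddle point 11.4 kcal/mol above the start. A single starting conformer stands behind the barrier. On the barrier the forecaster gave 10.4 kcal/mol, which is 1.0 kcal/mol too low. I check the ring atoms next. The total pucker of the ring is 0.55 Å in the chair, 0.60 Å in the transition structure and 0.80 Å in the twist-boat. The angle sum at N2 is about 330° in the chair, 349° at the transition state and about 335° in the twist-boat. Then I read the end of the step. Counted from the start, the final form is 6.3 kcal/mol higher. The path also holds a return barrier of 5.1 kcal/mol. The forecast of 5.6 kcal/mol for the end minus the start lay 0.7 kcal/mol too low.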